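Start with what sits on the reacting atoms in `C/[CH:6]=[CH:5]/[CH2:4][B-:9](F)(F)[N+:2](CC#N)=[CH2:1]>>C[C@H:6]([CH2:1][N:2](CC#N)[B:9](F)F)[CH:5]=[CH2:4]`: two fluorines on B9, a cyanomethyl group on N2, a methyl group on C6. As drawn, from left to right, this step is a transfer of the allyl group from boron to the imine carbon within the adduct of an allylborane with an imine, over a ring of six, giving an aminoborane. The reactant `[CH2:1]=[N+:2](CC#N)[B-:9](F)(F)[CH2:4]/[CH:5]=[CH:6]/C` is one molecule carrying two formal charges: minus on B9, plus on N2. B9 has four bonds, to C4, N2 and the two fluorines. N2 has the cyanomethyl carbon, B9 and a double bond to C1, a methylene end. The chain on boron runs from the methylene carbon C4 to C5, and C5 is double-bonded to C6, trans as drawn, with C5 and C6 carrying one hydrogen each. Bond changes, by label: C6-C1 forms, a new carbon-carbon bond, and C4-B9 breaks. C6-C5 drops to a single bond, C5-C4 rises to a double bond, and N2-C1 drops to a single bond. The product `[CH2:4]=[CH:5][C@H:6](C)[CH2:1][N:2](CC#N)[B:9](F)F` has no formal charges as drawn. B9 has three bonds, to N2 and the two fluorines. C4 is the terminal methylene of the vinyl group on C6. C6 is a stereocentre, bonded to the methyl group, one hydrogen, C5 and C1. A barrier is counted from the reactant at its lowest located minimum; nothing was optimised in a solvent model: the gas-phase geometries are kept, and the energy in such a model is computed on them as they are; the barriers told here are electronic energies, all at B3LYP-D3(BJ)/def2-SVP. This step's barrier is 3.0 kcal/mol in the gas phase and 3.7 kcal/mol in a conductor-like polarizable continuum model of acetonitrile, a shift of +0.7 kcal/mol with the change of medium. Across the 81 steps counted in this class, a median shift of +2.1 kcal/mol is found, and a span of +0.9 kcal/mol to +3.2 kcal/mol for eight of ten; this step belongs to those counted and lies below that span. With a further step of the class in view, the barrier in the conductor-like model of acetonitrile is estimated as the one in the gas phase plus 2.1 kcal/mol; that estimate has a margin of 1.2 kcal/mol (so far does the span reach from its median); such a margin leaves the continuum model's own error aside; the margin of this class is larger than half of its median shift (1.2 kcal/mol against 2.1 kcal/mol): in eight of ten counted steps the barrier shifts the same way, by +0.9 kcal/mol at one end and +3.2 kcal/mol at the other. With this step's own numbers the rule reads 3.0 kcal/mol plus 2.1 kcal/mol, or 5.1 kcal/mol, beside 3.7 kcal/mol computed in the conductor-like model of acetonitrile; the gap, 1.4 kcal/mol, lies outside the margin; had nothing been added, only 0.7 kcal/mol would lie between the two: this step is served better without the rule.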